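`[H]/N=[C:8](\C)[NH:3]N[CH:7]=[O:5]`

The ring in which the bonds change at the saddle point has four atoms: N3, C8, O5 and C7. In the reactant `[H]/N=[C:8](\C)[NH:3]N[CH:7]=[O:5]`, N3 is bonded to the amidine carbon C8, and a second nitrogen links N3 to the formyl carbon C7, which carries O5 as a carbonyl oxygen. In the product `[H]/N=[C:8](\C)[O:5][CH:7]1N[NH:3]1`, C8 is attached to O5, and C7 stands in a three-membered ring with the two nitrogens. Reading one structure against the other gives the list of changes. N3-C8 breaks. C8-O5 forms. N3-C7 forms. C7-O5 drops to a single bond. The acetimidoyl group thus passes from nitrogen to oxygen while the two nitrogens and the former carbonyl carbon close up.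

The saddle point and the minima on either side of it were optimised at B3LYP-D3(BJ)/def2-SVP in the gas phase; every other level discussed below is a single point on those structures. Two questions are open. How high is the barrier of this step? And how much does the answer depend on the level at which the energy is evaluated?

A convention comes first: unless something else is named, an energy here is an electronic energy at B3LYP-D3(BJ)/def2-SVP in the gas phase, and a barrier is counted from the minimum at the reactant end of the path.

The shifts are taken in turn, starting with the level that keeps the basis set of the geometry. The calculation finds that, in electronic energy in the gas phase, the change from B3LYP-D3(BJ)/def2-SVP to B3LYP/def2-SVP//B3LYP-D3(BJ)/def2-SVP moves the barrier, counted from the minimum at the reactant end of the path, by 0.7 kcal/mol, which counts as about the same. For the next level, in electronic energy in the gas phase, the change from B3LYP-D3(BJ)/def2-SVP to M06-2X/def2-TZVP//B3LYP-D3(BJ)/def2-SVP lowers the barrier, counted from the minimum at the reactant end of the path, by 5.2 kcal/mol. For the remaining one, in electronic energy in the gas phase, the change from B3LYP-D3(BJ)/def2-SVP to ωB97M-V/def2-TZVP//B3LYP-D3(BJ)/def2-SVP lowers the barrier, counted from the minimum at the reactant end of the path, by 5.0 kcal/mol.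

These statements concern this one saddle point and these four levels only, and nothing in them shows which value is the right one. As for the barriers themselves, keeping the structures of the saddle point and of the minima on both sides as B3LYP-D3(BJ)/def2-SVP gave them, the barrier in electronic energy above the minimum at the reactant end of the path in the gas phase is 85.0 kcal/mol at B3LYP-D3(BJ)/def2-SVP, 85.7 kcal/mol at B3LYP/def2-SVP, 79.7 kcal/mol at M06-2X/def2-TZVP and 80.0 kcal/mol at ωB97M-V/def2-TZVP.

The reaction energies are a separate matter. At the level of the geometry the step has a 37.8 kcal/mol reaction energy in electronic energy between the minima at the two ends of the path at B3LYP-D3(BJ)/def2-SVP in the gas phase. The single points give a 37.5 kcal/mol reaction energy in electronic energy between the minima at the two ends of the path at B3LYP/def2-SVP//B3LYP-D3(BJ)/def2-SVP in the gas phase. Then comes a 30.2 kcal/mol reaction energy in electronic energy between the minima at the two ends of the path at M06-2X/def2-TZVP//B3LYP-D3(BJ)/def2-SVP in the gas phase. The series closes with a 32.2 kcal/mol reaction energy in electronic energy between the minima at the two ends of the path at ωB97M-V/def2-TZVP//B3LYP-D3(BJ)/def2-SVP in the gas phase.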